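`[CH:8]#[CH:1].C1CC1O[BH:9]OC1CC1>>C1CC1O[B:9](OC1CC1)[CH:8]=[CH2:1]`

`[CH:8]#[CH:1].FC(F)O[BH:9]OC(F)F>>FC(F)O[B:9](OC(F)F)[CH:8]=[CH2:1]`

As drawn, from left to right, either reaction is a hydroboration of an alkyne by a free monomeric borane, boron and hydrogen adding to one side over four centres.

Only one group changes: a cyclopropyl ring in the cyclopropyl member, a difluoromethyl group in the difluoromethyl member. Each borane carries that group twice, once on each of its two oxygens. In the cyclopropyl member, a ring carbon of a three-membered ring is bonded to each oxygen. In the difluoromethyl member, that place is taken by a carbon bearing two fluorines and one hydrogen.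

The alkyne is ethyne in both members, with carbons labelled C8 and C1, each bearing one hydrogen. The borane has a central boron, B9, bonded to hydrogen H9 and the two oxygens.

Same bond changes for both, as drawn: C8-B9 forms, C1-H9 forms, B9-H9 breaks. The carbon-carbon triple bond of ethyne appears as a double bond in the product.

Worth keeping straight where the changed group sits: not on a reacting atom but on a neighbour of one. An oxygen stands between it and B9, and neither boron-oxygen bond changes.

Each product is a vinyl boronic ester. C8 bears B9 with both oxygens and their groups intact, and C1 is a methylene end, with the former H9 as one of its two hydrogens.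

Both members' barriers are counted from the separated molecules; a gap is called only where it is larger than 1.0 kcal/mol; both levels are asked on one set of geometries, optimised at B3LYP-D3(BJ)/def2-SVP; the barriers are told in electronic energy, in the gas phase.

The barriers at M06-2X/def2-TZVP are 31.9 kcal/mol for the cyclopropyl member and 22.0 kcal/mol for the difluoromethyl member, a gap of 9.9 kcal/mol with the difluoromethyl member as the lower.

At ωB97M-V/def2-TZVP the barrier is 31.6 kcal/mol for the cyclopropyl member and 21.4 kcal/mol for the difluoromethyl member; the gap is 10.2 kcal/mol, and the lower barrier is the difluoromethyl member's.

From M06-2X/def2-TZVP to ωB97M-V/def2-TZVP the cyclopropyl member's barrier moves by -0.3 kcal/mol and the difluoromethyl member's by -0.6 kcal/mol: the gap (the difluoromethyl member's barrier less the cyclopropyl member's) goes from -9.9 kcal/mol to -10.2 kcal/mol and so moves by 0.3 kcal/mol.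

Among 44 counted pairs that 38 reactions of the class form, the median size of a barrier's move is 0.3 kcal/mol, that of a gap's move 0.2 kcal/mol; 0.4 kcal/mol or less holds for eight of ten gaps; 26 of the pairs have a gap that is called at M06-2X/def2-TZVP: at ωB97M-V/def2-TZVP the order is kept in 23 of these, turned round in none and too close to call in 3; this pair is among those counted.

With a further pair of the class in view, the gap at ωB97M-V/def2-TZVP is estimated as the gap at M06-2X/def2-TZVP, plus or minus 0.4 kcal/mol in eight cases of ten; the barriers themselves move somewhat further: 0.3 kcal/mol in the median against 0.2 kcal/mol, less than twice as far; how true either level is lies outside these numbers.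

Here the gap moves by 0.3 kcal/mol and so lies within the 0.4 kcal/mol that eight of ten keep; the order of the two holds, with the difluoromethyl member the lower at M06-2X/def2-TZVP as at ωB97M-V/def2-TZVP.

How often such an estimate holds was counted on some computed cases of the class; for further cases it may hold less often.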